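Let us start with what the drawing gives us. In `Br[C:7]([CH:3]=[CH2:4])=[CH2:5]` a bromine sits on C7, an inner carbon of the diene, and C4 and C5 are the two methylene ends. In `FC(F)[CH:2]=[O:6]` a difluoromethyl group sits next to C2, the carbonyl carbon, and O6 is the carbonyl oxygen. The whole change on the board is `Br[C:7]([CH:3]=[CH2:4])=[CH2:5].FC(F)[CH:2]=[O:6]>>FC(F)[C@@H:2]1[CH2:4][CH:3]=[C:7](Br)[CH2:5][O:6]1`. Two bonds form: C4-C2 and C5-O6. C3-C7 rises to a double bond, and C2-O6, C3-C4 and C5-C7 drop to single bonds. The product `FC(F)[C@@H]1CC=C(Br)CO1` contains a six-membered ring.

The step drawn here, read from left to right, is a hetero-Diels-Alder reaction of a diene with a heterodienophile.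

The forecaster reasoned that the two fluorines should lower the carbonyl pi-star orbital. It expected the barrier to lie somewhat below that of a plain aldehyde. For the end of the path, the forecaster reasoned that two pi bonds would be exchanged for two sigma bonds. It expected a downhill step, though less so than in the all-carbon case because the carbonyl pi bond should be strong.

Before we write an energy on the board, we fix our convention: unless something else is named, barriers are counted from the separated molecules and given in electronic energy, in the gas phase, at ωB97M-V/def2-TZVP//B3LYP-D3(BJ)/def2-SVP. The calculation gives a 21.3 kcal/mol barrier in electronic energy above the separated molecules at ωB97M-V/def2-TZVP//B3LYP-D3(BJ)/def2-SVP in the gas phase. On the height of this climb, the blind forecast of 27.0 kcal/mol for the barrier in electronic energy above the separated molecules at ωB97M-V/def2-TZVP//B3LYP-D3(BJ)/def2-SVP in the gas phase came out 5.7 kcal/mol too high.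

Now we stay at this saddle point and change the kind of energy. Zero-point energy gives a 23.4 kcal/mol barrier in electronic energy with zero-point energy above the separated molecules at ωB97M-V/def2-TZVP//B3LYP-D3(BJ)/def2-SVP in the gas phase. Enthalpy comes next, with a 22.4 kcal/mol barrier in enthalpy above the separated molecules at ωB97M-V/def2-TZVP//B3LYP-D3(BJ)/def2-SVP in the gas phase.

The free energy of activation is the free-energy gap between the saddle point and the starting molecules, the quantity that enters the rate.

Our first free-energy entry is a 37.5 kcal/mol barrier in free energy (low modes after Grimme, 1 atm) above the separated molecules at ωB97M-V/def2-TZVP//B3LYP-D3(BJ)/def2-SVP in the gas phase. Changing the standard state brings a 35.6 kcal/mol barrier in free energy (low modes after Grimme, 1 M) above the separated molecules at ωB97M-V/def2-TZVP//B3LYP-D3(BJ)/def2-SVP in the gas phase.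

Next we keep the structures and change the method. Level after level on the same structures (the saddle point and the minima on both sides, from B3LYP-D3(BJ)/def2-SVP), the barrier in electronic energy above the separated molecules in the gas phase reads 14.4 kcal/mol at B3LYP-D3(BJ)/def2-SVP, 13.1 kcal/mol at B3LYP-D3(BJ)/6-31G(d), 19.3 kcal/mol at B3LYP-D3(BJ)/def2-TZVP, 22.6 kcal/mol at ωB97X-D/def2-TZVP and 21.3 kcal/mol at ωB97M-V/def2-TZVP.

Continuum solvent comes last among the barriers: going from the gas phase to the SMD (solvation model based on density) continuum model of acetonitrile at B3LYP-D3(BJ)/def2-SVP, in electronic energy, moves the barrier, counted from the separated molecules, by 0.1 kcal/mol: the two values count as about the same. Then we change the medium: going from the gas phase to the SMD (solvation model based on density) continuum model of toluene at B3LYP-D3(BJ)/def2-SVP, in electronic energy, moves the barrier, counted from the separated molecules, by 0.1 kcal/mol: the two values count as about the same.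

Now we follow the step to its end. The path closes on a reaction energy that comes to -29.7 kcal/mol in electronic energy between the minima at the two ends of the path at ωB97M-V/def2-TZVP//B3LYP-D3(BJ)/def2-SVP in the gas phase. The blind forecast of -20.0 kcal/mol for the reaction energy in electronic energy between the separate, relaxed molecules of the two sides at ωB97M-V/def2-TZVP//B3LYP-D3(BJ)/def2-SVP in the gas phase came out 14.6 kcal/mol too high.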